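`C[C:8](C)(C[CH2:7]ON)[OH:2]`

Student: If I swap the aminooxy group on C7 for a 1-methylhydrazinyl group, what happens to the barrier of this ring-closing loss of water?

Tutor: Look at the drawings. The aminooxy reactant is `C[C:8](C)(C[CH2:7]ON)[OH:2]` and the 1-methylhydrazinyl reactant is `CN(N)[CH2:7]C[C:8](C)(C)[OH:2]`. In both, C8 bears two methyl groups and the hydroxyl oxygen O2, and a methylene group links C8 to C7. C7 bears H7 and the group that varies. That group therefore sits directly on an atom that gives up one bond and receives another. Four bonds change: C8-C7 forms, O2-H7 forms, C7-H7 breaks, C8-O2 breaks. The four reacting atoms make a ring of four at the saddle point, and the products are a cyclopropane, `CC1(C)CC1ON` or `CN(N)C1CC1(C)C`, and water.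

A forecaster who saw only the structures reasoned that H7 would leave as a proton, so that C7 would take on some negative character. It reasoned that an attached oxygen should pull that charge away, whereas an attached nitrogen would do so to a smaller degree and its lone pair would repel the charge. The forecaster thought that the nitrogen would also hold the hydroxyl group in the reactant and should thereby stabilise it. The aminooxy member was thus expected to have the lower barrier.

A word on conventions: energies are given in electronic energy at B3LYP-D3/TZVP in the gas phase, unless something else is named, and a barrier is counted from the reactant as the data set optimised it on its own. The energies are the RGD1 data set's own, at B3LYP-D3/TZVP; the set assigned each saddle point to its reaction with a trained classifier and reports no path followed from any of them at a DFT level; bond orders and charges are ours, at B3LYP-D3(BJ)/def2-SVP on the data set's geometries. For the two barriers the calculation finds that the barrier in electronic energy at B3LYP-D3/TZVP in the gas phase (above the reactant as the data set optimised it on its own) of the aminooxy member and that of the 1-methylhydrazinyl member lie 0.2 kcal/mol apart, which counts as about the same. On the two barriers side by side: the blind forecast that the aminooxy member would have the lower barrier does not hold: the barrier in electronic energy at B3LYP-D3/TZVP in the gas phase (above the reactant as the data set optimised it on its own) for the 1-methylhydrazinyl member, 86.9 kcal/mol, and that for the aminooxy member, 86.7 kcal/mol, are about the same.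

Now the two saddle points, where by bond order is meant the Wiberg bond order in the IAO basis, by charge the IAO charge, at B3LYP-D3(BJ)/def2-SVP on the data set's geometries. The varied group stands on C7. The bond to ask about next is C7-H7, for which the calculation finds that C7-H7 at the transition state of the aminooxy member, 1.50 Å, is longer than that bond at the transition state of the 1-methylhydrazinyl member, 1.31 Å. For the other bond of H7, O2-H7 at the transition state of the 1-methylhydrazinyl member, 1.31 Å, is longer than that bond at the transition state of the aminooxy member, 1.14 Å. Within each member, C7-H7 and O2-H7 are about equally far along at the transition state of the aminooxy member, and C7-H7 and O2-H7 are about equally far along at the transition state of the 1-methylhydrazinyl member. Then the ring-closing bond, where C8-C7 at the transition state of the aminooxy member, 2.32 Å, is longer than that bond at the transition state of the 1-methylhydrazinyl member, 2.23 Å. For the aminooxy group the calculation finds that at the transition state of the aminooxy member, C8-C7 is less advanced than C7-H7, and for the other group that at the transition state of the 1-methylhydrazinyl member, C7-H7 is further along than C8-C7. For the leaving oxygen, C8-O2 at the transition state of the aminooxy member, 2.37 Å, is shorter than that bond at the transition state of the 1-methylhydrazinyl member, 2.48 Å, and the charge on O2 at the transition state of the 1-methylhydrazinyl member, -0.80 e, is more negative than that at the transition state of the aminooxy member, -0.72 e. For the two carbons, the two members are about the same in the charge on C7 and the charge on C8, all at the transition state. As to position, the transition state is central in both members. For the two sides of the reaction, the calculation finds that the reaction energy in electronic energy at B3LYP-D3/TZVP in the gas phase (between the molecules of the two sides, each as the data set optimised it on its own) for the 1-methylhydrazinyl member, 22.8 kcal/mol, and that for the aminooxy member, 23.2 kcal/mol, are about the same.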